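Notes to self on this one. Start at the reactant end, where every bond stands as drawn on the left: `CO[C:9](=[CH2:1])[O:4][CH2:8][C:5]#[C:2]COC(C)=O>>CO[C:9]([CH2:1][C:2](COC(C)=O)=[C:5]=[CH2:8])=[O:4]`.

Walk the left side atom by atom. C9 carries a methoxy group, a double bond to the methylene carbon C1 and a single bond to O4. O4 is joined to the methylene carbon C8, C8 is joined to C5, and C5 is triple-bonded to C2. C2 also carries a methylene arm that ends in an acetate ester, and that arm appears unchanged on both sides. The chain C1, C9, O4, C8, C5, C2 has a carbon-carbon double bond at one end, a triple bond at the other, and O4-C8 in the middle.

As drawn, from left to right, this step is a propargyl Claisen-type [3,3]-sigmatropic rearrangement to an allene.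

Now the right side. C1 is a methylene carbon linking C9 to C2. C9 is the carbonyl carbon of a methyl ester, with O4 as its carbonyl oxygen. C2, C5 and C8 make up the allene, and C8 is its methylene end. Reading the two sides against each other, C1-C2 forms and O4-C8 breaks. C9-O4 rises to a double bond, C1-C9 drops to a single bond, C8-C5 gains double-bond character, and C5-C2 goes from triple to double as drawn. The methoxy group stays on C9 throughout. At the transition state the reacting atoms form a ring of six atoms.

Two conventions for what comes next. The setting, unless another is named: electronic energy, B3LYP-D3(BJ)/def2-SVP, the gas phase, with a barrier measured from the minimum at the reactant end of the path. Bond orders are Wiberg bond orders in the IAO basis and charges are IAO charges.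

The atoms to watch along the path are C1 and C2 on one side, O4 and C8 on the other. Once 26% of the stretch of the path in which the bonds change lies behind, the electronic energy at B3LYP-D3(BJ)/def2-SVP in the gas phase has come to 16.6 kcal/mol above the minimum at the reactant end of the path; C1-C2 measures 2.38 Å (bond order 0.17), O4-C8 measures 1.55 Å (0.78).

Where does the transition state lie? The transition state lies at 39% of the stretch of the path in which the bonds change.

How high is it? The calculation finds a barrier of 18.4 kcal/mol above the minimum at the reactant end of the path, in electronic energy at B3LYP-D3(BJ)/def2-SVP in the gas phase. Beside it stands a barrier of 23.6 kcal/mol above the minimum at the reactant end of the path, in electronic energy at ωB97M-V/def2-TZVP//B3LYP-D3(BJ)/def2-SVP in the gas phase.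

How far have the bond changes come there? Judged by how far the bond changes have come at the transition state, 33% on average (under 40% early, over 60% late), the transition state is early; the per cent of the stretch says where it lies on the way, which is another measure.

The path has a single stage.

Now the same four atoms again, C1 with C2 and O4 with C8. Once 97% of the stretch of the path in which the bonds change lies behind, the electronic energy at B3LYP-D3(BJ)/def2-SVP in the gas phase has come to 19.4 kcal/mol below the minimum at the reactant end of the path; C1-C2 measures 1.59 Å (bond order 0.91), O4-C8 measures 2.31 Å (0.05).

From the point at 97% of that stretch the energy has 22.8 kcal/mol yet to fall to the minimum at the product end of the path. The step has a -42.2 kcal/mol reaction energy between the minima at the two ends of the path, in electronic energy at B3LYP-D3(BJ)/def2-SVP in the gas phase.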